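The groups on and next to the reacting atoms can be read straight off the drawing: `COC(=O)[N-:6][N+:5](C)=[CH2:9].NC(=O)[CH:1]=[CH2:3]>>COC(=O)[N:6]1[N:5](C)[CH2:9][C@@H:1](C(N)=O)[CH2:3]1`. As drawn, from left to right, this step is a 1,3-dipolar cycloaddition of an azomethine imine to an alkene.

The left side holds two molecules. The azomethine imine is a chain of three atoms, N6, N5 and C9. N6 bears the formal negative charge and carries a methoxycarbonyl group, whose carbonyl carbon is bonded directly to it. N5 bears the formal positive charge, carries a methyl group and is double-bonded to C9. C9 is a methylene end, with two hydrogens and no other group. The alkene has two carbons: C1 bears one hydrogen and the carbamoyl group, and C3 is a methylene end with two hydrogens.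

The right side holds one neutral molecule, built on a ring of five atoms, two of them nitrogen and three of them carbon. C9-C1 forms, and N6-C3 forms. C9-N5 drops to a single bond, and C1-C3 drops to a single bond. Going round the ring, the atoms run N6, N5, C9, C1, C3. Both formal charges are gone. C1 now bears four different groups: hydrogen, carbamoyl, C9 and C3. The product is drawn as one configuration at that stereocentre.

All energies are electronic energies in the gas phase; each reaction energy is taken between the separate, relaxed molecules of the two sides; one set of geometries, optimised at B3LYP-D3(BJ)/def2-SVP, serves both levels. This step's reaction energy reads -42.5 kcal/mol at B3LYP/def2-SVP and -51.1 kcal/mol at B3LYP-D3(BJ)/def2-SVP: the reaction energy shifts by -8.6 kcal/mol. For this class (238 counted steps), shifts run from -10.7 kcal/mol to -7.3 kcal/mol in eight cases of ten, with a median of -8.8 kcal/mol; this step, one of those counted, lies inside that span. With a further step of this class in hand, the class's rule gives its reaction energy at B3LYP-D3(BJ)/def2-SVP as the one at B3LYP/def2-SVP less 8.8 kcal/mol, usually to within 1.9 kcal/mol (how far the span above reaches from its median); the margin tells how well the one level can stand in for the other in this class, not how accurate either is. For this step the rule yields -42.5 kcal/mol less 8.8 kcal/mol, that is -51.3 kcal/mol; the calculation at B3LYP-D3(BJ)/def2-SVP has -51.1 kcal/mol; 0.2 kcal/mol apart, inside the margin.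

How often such an estimate holds was counted on some computed cases of the class; for further cases it may hold less often.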